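`C[NH:8][CH:9]=O.N/[CH:4]=[CH:6]\O`

In the formamide, a methyl group and one hydrogen sit on N8, and N8 is bonded to C9, which carries the carbonyl oxygen and one hydrogen; in the enol partner, C4 carries an amino group and one hydrogen, and C6 a hydroxyl group and one hydrogen, on the two ends of the C6-C4 double bond: `C[NH:8][CH:9]=O.N/[CH:4]=[CH:6]\O>>C[NH:8][C@H:6](O)[C@H:4](N)[CH:9]=O`. A carbon-carbon bond forms, a carbon-nitrogen bond forms, a carbon-nitrogen bond breaks and a carbon-carbon double bond becomes a single bond: this step and the other members of its class, steps that start from two molecules, taken from a public data set and computed anew, share this pattern of bonds. Membership goes by the changing bonds and by which of them share an atom, not by what else the molecules bear; the largest member has 10 non-hydrogen atoms. The one molecule is a formamide with a methyl group on its nitrogen. The other is a two-carbon chain, an enol at C6 and an enamine at C4. Neither carries a formal charge as drawn. The amide link itself is the bond that is lost: N8-C9 breaks. Its carbon end, C9, is joined to the amino-bearing carbon, as the new bond C9-C4 forms. Its nitrogen end, N8, is joined to the hydroxyl-bearing carbon, as the new bond N8-C6 forms. In the same step C6-C4 drops to a single bond. At the transition state the reacting atoms N8, C9, C4 and C6 form a ring of four atoms. The product is an open chain of three carbons: C9 is now an aldehyde carbon attached to C4, C4 bears the amino group, and C6 bears both the hydroxyl group and the methylamino nitrogen N8. C4 and C6 are stereocentres as drawn. The two barriers told here count from the separated molecules; in this class two molecules meet at the saddle point; all at B3LYP-D3(BJ)/def2-SVP, geometries and harmonic frequencies too, as ideal gases at 298.15 K and 1 atm each. To reach a free energy of activation the electronic barrier is corrected for zero-point energy, for thermal enthalpy and, through minus the temperature times its change, for entropy. In electronic energy the barrier is 34.5 kcal/mol, in free energy 48.7 kcal/mol: this step's correction comes to +14.2 kcal/mol. +14.3 kcal/mol is the entropy term by itself: where two molecules moved and turned freely, one unit does so at the saddle point, and the rest has become vibration. 210 of this class's steps give a median correction of +14.1 kcal/mol; their middle four fifths span +12.6 kcal/mol to +15.5 kcal/mol; the step told here lies inside that range. For a further step of the class: its electronic barrier plus 14.1 kcal/mol, margin 1.5 kcal/mol: enough in at least four of five counted steps. On this step the rule predicts 48.6 kcal/mol, the calculation finds 48.7 kcal/mol, 0.1 kcal/mol away, inside the margin.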